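`C[CH:7](C)[CH2:3][C:9](N)=[N+:4]=[CH-:2]`

C9 bears an amino group, and its neighbour C3, a methylene carbon, bears an isopropyl group whose methine carbon is C7, in the step `C[CH:7](C)[CH2:3][C:9](N)=[N+:4]=[CH-:2]>>C[CH:7](C)/[CH:2]=[N:4]\[C:9](N)=[CH2:3]`. A carbon-carbon bond forms, a carbon-carbon bond breaks, a carbon-carbon single bond becomes a double bond and a carbon-nitrogen double bond becomes a single bond: this pattern the step shares with the other members of its class, steps that start from one molecule, all from a public data set, all recomputed alike. Of a structure only the changing bonds, and which of them have an atom in common, decide on membership; 9 non-hydrogen atoms is the largest member's size. The reactant is an open chain: C9 is double-bonded to N4, which carries a formal positive charge, and N4 is double-bonded to the terminal carbon C2, which carries a formal negative charge and one hydrogen. The methine carbon C7 bears two methyl groups and one hydrogen. The path along the chain from C7 to C2 runs through C3, C9 and N4. C7-C3 breaks and C7-C2 forms, a transfer of the isopropyl group from C3 to C2. In the same step, C9-C3 rises to a double bond and C9-N4 drops to a single bond. The product carries no formal charges: C2 now bears the isopropyl group and one hydrogen, and C3 is a terminal methylene group. Atoms C2, N4, C9 and C3 make up a chain of alternating double, single and double bonds. On geometries from B3LYP-D3(BJ)/def2-SVP throughout: electronic energies in the gas phase, with barriers from the minimum at the reactant end of the path. This step's barrier reads 62.2 kcal/mol at M06-2X/def2-TZVP and 61.1 kcal/mol at ωB97M-V/def2-TZVP, a move by -1.1 kcal/mol. Over 38 steps of the class, computed alike, that change has a median of -1.1 kcal/mol; its middle eight tenths run from -2.1 kcal/mol to -0.3 kcal/mol: this step lies inside that span. A next step of this class computed alike: its barrier at M06-2X/def2-TZVP plus the class's median, give or take 1.0 kcal/mol, is what to expect at ωB97M-V/def2-TZVP: it held in eight of ten or more of these steps. This step's own barriers, 62.2 kcal/mol at M06-2X/def2-TZVP and 61.1 kcal/mol at ωB97M-V/def2-TZVP, differ by 1.1 kcal/mol; once the median is added the distance is 0.0 kcal/mol (the sum: 61.1 kcal/mol): within the allowance. This step belongs to the 38 steps counted.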